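`CC(C)C[C:3]1=[CH:4][C@@H:1](C)[S:8](=O)(=O)[CH2:9]1>>CC(C)C[C:3](/[CH:4]=[CH:1]/C)=[CH2:9].O=[S:8]=O`

`CC(=O)OC[C:3]1=[CH:4][C@H:1](C)[S:8](=O)(=O)[CH2:9]1>>CC(=O)OC[C:3](/[CH:4]=[CH:1]/C)=[CH2:9].O=[S:8]=O`

The two reactions drawn here belong to one class: read from left to right, each is a cheletropic loss of sulfur dioxide from a 3-sulfolene to a diene.

Both the isobutyl member and the acetoxymethyl member start from the same kind of ring: five atoms, four of them carbon and one sulfur, with two oxygens on the sulfur and a methyl group on a ring carbon. Going round the ring, S8 is bonded to C1, the carbon with the methyl group; C1 to C4; C4 by a double bond to C3; C3 to C9, a methylene carbon; and C9 back to S8. In both members C1-S8 and C9-S8 break in the same step, and S8 leaves with its two oxygens. The carbons left behind change their double bonds: C4-C3 drops to a single bond, while C1-C4 and C3-C9 each rise to a double bond. The one group that differs stands on C3: isobutyl in one member, acetoxymethyl in the other, each joined through a methylene carbon. C3 keeps its bonds to its neighbours; it stands next to C9, an atom that loses its bond to S8. The products are sulfur dioxide and an open-chain diene with C9 as its methylene end and the methyl group still on C1.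

A barrier means, for both members, the height above the reactant at its lowest located minimum; the geometries come from the gas phase for both media; every barrier below is an electronic energy at B3LYP-D3(BJ)/def2-SVP; gaps of 1.0 kcal/mol or less are left uncalled.

The barriers in the gas phase are 19.5 kcal/mol for the isobutyl member and 16.2 kcal/mol for the acetoxymethyl member: the acetoxymethyl member has the lower one, by 3.3 kcal/mol.

The isobutyl member comes to a barrier of 19.9 kcal/mol in a conductor-like polarizable continuum model of toluene, the acetoxymethyl member to one of 17.6 kcal/mol, a gap of 2.3 kcal/mol with the acetoxymethyl member as the lower.

The barriers move by +0.4 kcal/mol for the isobutyl member and by +1.4 kcal/mol for the acetoxymethyl member between the gas phase and the conductor-like model of toluene; the acetoxymethyl member's barrier less the isobutyl member's makes a gap of -3.3 kcal/mol before the change and of -2.3 kcal/mol after, a move of 1.0 kcal/mol.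

Across 397 counted pairs of 293 reactions in this class, a gap moves by 0.4 kcal/mol in the median where a barrier moves by 0.6 kcal/mol (sizes alone), and by 0.8 kcal/mol or less in eight pairs of ten; of the 225 pairs whose gap is called in the gas phase, the order is kept in the conductor-like model of toluene by 197, turned round by none and too close to call for 28; this pair is one of those counted.

With a further pair of the class in view, the gap in the conductor-like model of toluene is usually found within 0.8 kcal/mol of the gap in the gas phase; a barrier by itself moves by 0.6 kcal/mol in the median, more than a gap (0.4 kcal/mol) but less than twice as far; what is counted is how the change of medium carries through a pair, not the error of the continuum model.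

For this pair the gap's move is 1.0 kcal/mol: beyond the 0.8 kcal/mol of eight in ten; the acetoxymethyl member has the lower barrier in the gas phase and in the conductor-like model of toluene alike: the order holds.

How often such an estimate holds was counted on some computed cases of the class; for further cases it may hold less often.

Outside that comparison, on the same geometries, the more reliable ωB97M-V/def2-TZVP gives gas-phase barriers of 33.4 kcal/mol for the isobutyl member and 30.7 kcal/mol for the acetoxymethyl member.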